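I start with the bonds in `C/[CH:2]=[CH:1]/[CH:8]=[CH2:4].Fc1cc(F)cc([CH:7]=[O:5])c1>>C[C@H:2]1[CH:1]=[CH:8][CH2:4][O:5][C@H:7]1c1cc(F)cc(F)c1`: C2-C7 and C4-O5 have to be made. Nothing breaks outright in the drawing. C2-C1 drops to a single bond. C8-C4 drops to a single bond as well. C7-O5 drops to a single bond too. C1-C8 rises to a double bond.

Now I check the ends. C2 carries the methyl group, and C4 is the methylene end of the chain. C7 is the aldehyde carbon with the fluorinated benzene ring on it, and O5 is its oxygen. C2 joins C7 and C4 joins O5, so the product holds a new ring of six atoms: C2, C1, C8, C4, O5 and C7. The step drawn here, read from left to right, is a hetero-Diels-Alder reaction of a diene with a heterodienophile. The transition state is endo, and its reacting atoms form a ring of six atoms.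

I take that saddle point and the minima on both sides as optimised at B3LYP-D3(BJ)/def2-SVP in gas phase. Every other level is a single point on those structures. I have two open questions. How high is the barrier at each level? How far does each barrier lie from the one at the geometry's own level?

Here the level is B3LYP-D3(BJ)/def2-SVP in the gas phase, energies are told in electronic energy and a barrier is measured from the separated molecules, save where something else is named. My reference for this step is a barrier of 19.0 kcal/mol above the separated molecules, in electronic energy at B3LYP-D3(BJ)/def2-SVP in the gas phase. The single points come next, and I take them one by one. The first gives a barrier of 21.7 kcal/mol above the separated molecules, in electronic energy at M06-2X/6-311+G(d,p)//B3LYP-D3(BJ)/def2-SVP in the gas phase. I write down the next entry as a barrier of 24.1 kcal/mol above the separated molecules, in electronic energy at ωB97M-V/def2-TZVP//B3LYP-D3(BJ)/def2-SVP in the gas phase. Then I reach a barrier of 22.0 kcal/mol above the separated molecules, in electronic energy at ωB97X-D/def2-SVP//B3LYP-D3(BJ)/def2-SVP in the gas phase. The remaining entry is a barrier of 23.8 kcal/mol above the separated molecules, in electronic energy at ωB97X-D/6-311+G(d,p)//B3LYP-D3(BJ)/def2-SVP in the gas phase.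

The product side still needs its numbers, and I keep the same order. My reference here is a -21.9 kcal/mol reaction energy between the separate, relaxed molecules of the two sides, in electronic energy at B3LYP-D3(BJ)/def2-SVP in the gas phase. The first single point gives a -26.0 kcal/mol reaction energy between the separate, relaxed molecules of the two sides, in electronic energy at M06-2X/6-311+G(d,p)//B3LYP-D3(BJ)/def2-SVP in the gas phase. The next entry is a -24.5 kcal/mol reaction energy between the separate, relaxed molecules of the two sides, in electronic energy at ωB97M-V/def2-TZVP//B3LYP-D3(BJ)/def2-SVP in the gas phase. Then I note a -28.6 kcal/mol reaction energy between the separate, relaxed molecules of the two sides, in electronic energy at ωB97X-D/def2-SVP//B3LYP-D3(BJ)/def2-SVP in the gas phase. I close this list with a -23.9 kcal/mol reaction energy between the separate, relaxed molecules of the two sides, in electronic energy at ωB97X-D/6-311+G(d,p)//B3LYP-D3(BJ)/def2-SVP in the gas phase.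

Now the second question. I go back to the barriers and take one shift at a time, in the same order. To begin, set against B3LYP-D3(BJ)/def2-SVP, M06-2X/6-311+G(d,p)//B3LYP-D3(BJ)/def2-SVP raises the barrier, counted from the separated molecules, by 2.7 kcal/mol; both barriers are in electronic energy in the gas phase. Next in line, set against B3LYP-D3(BJ)/def2-SVP, ωB97M-V/def2-TZVP//B3LYP-D3(BJ)/def2-SVP raises the barrier, counted from the separated molecules, by 5.1 kcal/mol; both barriers are in electronic energy in the gas phase. For the third, set against B3LYP-D3(BJ)/def2-SVP, ωB97X-D/def2-SVP//B3LYP-D3(BJ)/def2-SVP raises the barrier, counted from the separated molecules, by 3.0 kcal/mol; both barriers are in electronic energy in the gas phase. And for the fourth, set against B3LYP-D3(BJ)/def2-SVP, ωB97X-D/6-311+G(d,p)//B3LYP-D3(BJ)/def2-SVP raises the barrier, counted from the separated molecules, by 4.8 kcal/mol; both barriers are in electronic energy in the gas phase.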